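I start with what is drawn. The azide is `FC(F)(F)c1ccc([N:9]=[N+:7]=[N-:4])cc1`. N9 carries the aryl ring, and that ring has a trifluoromethyl group opposite the nitrogen. N7 sits in the middle with the formal positive charge. N4 is the terminal nitrogen with the formal negative charge.

The alkene is `CO[CH:3]=[CH2:1]`. C3 carries the methoxy group. C1 is the plain methylene end.

Now the product, `CO[C@H:3]1[N:4]=[N:7][N:9](c2ccc(C(F)(F)F)cc2)[CH2:1]1`. It holds a ring of five atoms. I trace the ring: C3, N4, N7, N9, C1, back to C3. The aryl nitrogen is joined to the methylene carbon. The terminal nitrogen is joined to the carbon with the methoxy group.

Which bonds must change? N9-C1 forms. N4-C3 forms. C1-C3 and N7-N9 each drop to a single bond. The reacting atoms form a ring of five atoms at the transition state.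

I have three questions. Where on the path does the transition state lie? How high is it? Do the two new bonds change side by side or one after the other?

I need conventions. For the energies, energies are given in electronic energy at B3LYP-D3(BJ)/def2-SVP in the gas phase, unless something else is named, and a barrier is counted from the complex of the two partners. For the bonds, by bond order is meant the Wiberg bond order in the IAO basis.

I walk from the reactant end. I look at the two gaps between nitrogen and carbon, and at the energy there. In the calculation, 1% into the stretch of the path in which the bonds change, the electronic energy at B3LYP-D3(BJ)/def2-SVP in the gas phase stands at 12.0 kcal/mol above the complex of the two partners; N9-C1 is 2.53 Å long (bond order 0.05), N4-C3 is 2.66 Å long (0.05).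

Next I want the top of the path. As for its place, the transition state comes at 44% of the stretch of the path in which the bonds change. The computed climb is a barrier in electronic energy above the complex of the two partners at B3LYP-D3(BJ)/def2-SVP in the gas phase that comes to 21.7 kcal/mol. On the same geometry, a second treatment yields a barrier in electronic energy above the complex of the two partners at ωB97M-V/def2-TZVP//B3LYP-D3(BJ)/def2-SVP in the gas phase that comes to 26.4 kcal/mol.

I move on, past the top, toward the product. The things to watch are again the two nitrogen-carbon distances and their bond orders. On this side of the path, 76% into the stretch of the path in which the bonds change, the electronic energy at B3LYP-D3(BJ)/def2-SVP in the gas phase stands at 7.9 kcal/mol above the complex of the two partners; N9-C1 is 1.80 Å long (bond order 0.75), N4-C3 is 1.81 Å long (0.73).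

One question is left, the one on sequence. Does either new bond go ahead of the other? I take each bond's midpoint. For the aryl nitrogen's bond, N9-C1 is half changed at 56% of the stretch of the path in which the bonds change. For the terminal nitrogen's bond, N4-C3 is half changed at 55% of that stretch. On the order itself, along the path N4-C3 and N9-C1 change together.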